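Which bonds break in `COC(=O)C[C:2]1=[C:8](c2ccccc2)[O:10][C:6](=[O:7])[C:5]1=[O:9]>>COC(=O)C[C:2]([C:8](c1ccccc1)=[O:10])=[C:5]=[O:9].[C-:6]#[O+:7]`, which bonds change their drawn order, and what does each reacting atom carry on either side of the arrow?

As drawn, from left to right, this step is a loss of carbon monoxide from a furan-2,3-dione to an alpha-oxoketene.

Two bonds have to be broken, O10-C6 and C6-C5, and no bond has to be made between atoms that are apart in the reactant. The reactant is a five-membered ring of four carbons and one oxygen, running C2, C8, O10, C6, C5 and back to C2. C6 carries O7 by a double bond, and C5 carries O9 by a double bond, which puts two carbonyl groups side by side in the ring. C2 and C8 are the two ends of the ring's carbon-carbon double bond; C2 carries a methylene group that leads on to a methyl ester, and C8 carries a phenyl group. Both broken bonds end at C6, and with them gone C6 is bonded to O7 alone: that is carbon monoxide, drawn with a triple bond, a formal negative charge on C6 and a formal positive charge on O7. The ring opens into a chain. O10-C8 rises to a double bond, which makes C8 a ketone carbon bearing the phenyl group. C2-C8 drops to a single bond. C5-C2 rises to a double bond, and C5, with double bonds to C2 and O9, is the ketene carbon.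

A solvent model enters by single points alone, on the geometries optimised in the gas phase; one level serves throughout, B3LYP-D3(BJ)/def2-SVP, and the energies are electronic; the zero of every barrier is the reactant at its lowest located minimum. From the gas phase to a conductor-like polarizable continuum model of toluene this step's barrier goes from 35.4 kcal/mol to 36.4 kcal/mol; the shift with the change of medium is +1.0 kcal/mol. In the class as counted, 368 steps, the shifts centre on a median of +1.7 kcal/mol, with eight of ten inside +0.9 kcal/mol to +2.0 kcal/mol; this step belongs to those counted and lies within that span. As for a further step of this class, the estimate of the barrier in the conductor-like model of toluene is the value in the gas phase plus 1.7 kcal/mol; that estimate has a margin of 0.8 kcal/mol, the farthest that the span runs from its median; the margin takes up the spread of the shift: how near a continuum model comes to a real solvent is another matter. On the present step 35.4 kcal/mol plus 1.7 kcal/mol comes out at 37.1 kcal/mol, beside 36.4 kcal/mol computed in the conductor-like model of toluene; the gap, 0.7 kcal/mol, lies inside the margin; with nothing added the gap would be 1.0 kcal/mol.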